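`c1(c(C)c([c:8]([O-:2])nc1)C#N)-c1ccc(-n2cncc2)cc1.[CH2:1](C=C)[Br:5]`

The bonds to be made and broken, O2-C1 and C1-Br5, carry their labels in the reaction as drawn: `c1(c(C)c([c:8]([O-:2])nc1)C#N)-c1ccc(-n2cncc2)cc1.[CH2:1](C=C)[Br:5]>>C(c1c(C)c(cn[c:8]1[O:2][CH2:1]C=C)-c1ccc(cc1)-n1ccnc1)#N.[Br-:5]`. The substrate holds O2 on C8 of a six-membered ring with one ring nitrogen, and C8 stands next to the ring carbon with the cyano group. O2 bears the formal negative charge. The same ring also carries a methyl group and a phenyl ring with an imidazole ring on it. In the allyl bromide, Br5 sits on the methylene carbon C1, beside the carbon-carbon double bond. O2-C1 forms and C1-Br5 breaks; in the products O2 joins C8 to the allyl group, and Br5 is a bromide ion. What happens here is a displacement of halide from an alkyl halide by an aryloxide. How high is the barrier of this step, and how does its number shift with the kind of energy? Now to the energies: values are gas-phase electronic energy, counted from the separate molecules, unless noted. Both energies and geometries come from OrbMol v2 (a neural network potential). For the saddle point between the reactants and the products, the calculation finds a barrier of 4.4 kcal/mol above the separate molecules, in electronic energy. Free energy is the next kind of energy to place beside it. In the treatment of low modes after Grimme, each vibration's entropy lies between that of a harmonic oscillator and that of a free rotor, the softer vibrations standing closer to the rotor, while zero-point energy and enthalpy stay harmonic. On the scale of free energy (Grimme's treatment of low modes, 1 atm and 298 K), the barrier from the separated molecules stands 13.4 kcal/mol above its value in electronic energy. That count comes out as a barrier of 17.8 kcal/mol above the separated molecules, in free energy. From where is the barrier counted, given two partners? The same saddle point also carries a barrier of 15.1 kcal/mol above the partners' complex, in electronic energy. The electronic barrier is 10.7 kcal/mol higher from the two partners' complex than from the separate molecules. In free energy, the saddle point carries a barrier of 15.9 kcal/mol above the two partners' complex, in free energy. The path was traced from a single starting conformer. The potential imitates ωB97M-V in def2-TZVPD.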